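Two bonds have to be broken in `FC(F)(F)c1cccc(-[n:7]2[n:4][n:6][c:1](C(F)(F)F)[n:3]2)c1>>FC(F)(F)c1cccc([N-:7][N+:3]#[C:1]C(F)(F)F)c1.[N:4]#[N:6]`, C1-N6 and N7-N4, and every bond that remains joins atoms already bonded in the reactant. As drawn, from left to right, this step is a loss of dinitrogen from a 2,5-disubstituted tetrazole to a nitrile imine.

The reactant `FC(F)(F)c1cccc(-[n:7]2[n:4][n:6][c:1](C(F)(F)F)[n:3]2)c1` is built on a five-membered ring of four nitrogen atoms and one carbon atom. Read from the nitrogen that carries the aryl group, the ring runs N7, N4, N6, C1, N3 and back to N7. Two ring atoms bear substituents. N7 carries a benzene ring, and that benzene ring has a trifluoromethyl group meta to the point of attachment. C1 carries a second trifluoromethyl group directly. N3, N4 and N6 bear no substituent. The two substituted ring atoms are therefore separated by N3 alone on one side and by the pair N4 and N6 on the other.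

Breaking C1-N6 and N7-N4 cuts the pair N4 and N6 out of the ring, and these two atoms leave still bonded to each other. They are the product `[N:4]#[N:6]`, dinitrogen, drawn with a triple bond between N4 and N6. The remaining atoms stay in one open chain, `FC(F)(F)[C:1]#[N+:3][N-:7]c1cccc(C(F)(F)F)c1`, which runs from the aryl group through N7 and N3 to C1 and its trifluoromethyl group. In this drawn product, C1 and N3 are joined by a triple bond, N7 bears a formal negative charge and N3 a formal positive charge. The reactant is drawn with no formal charges, and the chain is neutral overall. N7 goes from three bonded neighbours to two, and so does C1, while N3 keeps its two neighbours. Both trifluoromethyl groups and the benzene ring stay on the atoms that bear them in the reactant. One molecule thus gives two. A path was followed from the saddle point down to both ends, with the tetrazole at one end and the two products at the other.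

At B3LYP-D3(BJ)/def2-SVP in the gas phase: electronic energies, counted from the minimum at the reactant end of the path; a bond's progress is the share made of its change in Wiberg bond order between the path's two ends. The barrier comes to 39.2 kcal/mol, the reaction energy to +18.4 kcal/mol. The saddle point in numbers: C1-N6 1.77 Å (bond order 0.53) and N7-N4 2.33 Å (bond order 0.23). At the saddle point the two breaking bonds have come 71% of their way on the mean; its class, 74 steps computed alike, has a median of 68%, with eight of ten from 67% to 71%: this step lies at the upper edge of that span, within a point of its end. Halved at the median of their reaction energies, +20.4 kcal/mol, these steps show a median of 68% at the saddle points of the less uphill half and of 69% in the other half: within a point of each other: in this class the two halves do not part; this step is of the less uphill half. Three classes, computed alike and ordered by their median reaction energies, each with that median and, behind it, the median of how far the bonds have come at its saddle points: 3,848 steps of the kind a Diels-Alder reaction: -34.9 kcal/mol, 35%; 342 steps of the kind a [2+2] cycloaddition of a ketene with a carbonyl compound to a beta-lactone: -30.7 kcal/mol, 34%; this step's own class, 74 steps: +20.4 kcal/mol, 68%. A next step of this step's class has 3 points to allow for around the class's median: eight of ten or more of its steps keep within that.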